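`FC(F)(F)c1ccc([C:5]([CH:8]=[C:10]=[O:6])=[O:4])cc1.FC(F)(F)[CH:3]=[O:2]`

The question is which bonds change when the ketene and the aldehyde of this step combine, and what barrier the calculation gives for it. As drawn, the ketone carbon C5 carries a para-(trifluoromethyl)phenyl group, and the aldehyde carbon C3 carries a trifluoromethyl group and one hydrogen: `FC(F)(F)c1ccc([C:5]([CH:8]=[C:10]=[O:6])=[O:4])cc1.FC(F)(F)[CH:3]=[O:2]>>FC(F)(F)c1ccc([C:5]2=[CH:8][C:10](=[O:6])[O:2][C@H:3](C(F)(F)F)[O:4]2)cc1`. The step drawn here, read from left to right, is a [4+2] cycloaddition of an alpha-oxoketene with a carbonyl compound to a 1,3-dioxin-4-one.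

One molecule, `[O:6]=[C:10]=[CH:8][C:5](=[O:4])c1ccc(C(F)(F)F)cc1`, is a ketone joined through C8 to a ketene unit. O4 is double-bonded to C5, C5 is singly bonded to C8, C8 bears one hydrogen and is double-bonded to C10, and C10 is double-bonded to O6. C10 carries no hydrogen and no substituent beyond C8 and O6. The atoms O4, C5, C8 and C10 form an open chain. The aryl ring carries its trifluoromethyl group para to C5, and its own bonds stay as drawn. The other molecule, `[O:2]=[CH:3]C(F)(F)F`, is trifluoroacetaldehyde, with C3 double-bonded to O2.

Two bonds form between the molecules: O4-C3 is one new bond and C10-O2 is the other. C3-O2 drops to a single bond, O4-C5 drops to a single bond and C8-C10 drops to a single bond. C5-C8 rises to a double bond. No atom is lost: the product contains every atom of both molecules.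

The product, `[O:6]=[C:10]1[CH:8]=[C:5](c2ccc(C(F)(F)F)cc2)[O:4][C@@H:3](C(F)(F)F)[O:2]1`, has a new six-membered ring of C5, C8, C10, O2, C3 and O4. C3 now bears the two ring oxygens, O2 and O4, beside its hydrogen and trifluoromethyl group, and it is a stereocentre as drawn. C10 bears the carbonyl oxygen O6 and the ring oxygen O2.

The geometries come from B3LYP-D3(BJ)/def2-SVP; the barriers, electronic energies in the gas phase, count from the complex of the two partners. At B3LYP-D3(BJ)/def2-SVP the saddle point lies 3.3 kcal/mol below the separated molecules and above the complex to which they first bind, 9.9 kcal/mol below them: the barriers here count from that complex. The depth of the complex is no sharp number here: in a double-zeta basis close partners borrow each other's basis functions, and that lowers both the complex and the transition state by a few kcal/mol against the separated molecules. From B3LYP-D3(BJ)/def2-SVP to B3LYP-D3(BJ)/def2-TZVP this step's barrier goes from 6.6 kcal/mol to 7.4 kcal/mol: by +0.8 kcal/mol. Eight of ten of the 248 steps of its class computed alike show a move between +0.8 kcal/mol and +2.4 kcal/mol, with a median of +1.7 kcal/mol: this step lies at the lower edge of that span. For a next step of this class computed alike: add the class's median to the barrier at B3LYP-D3(BJ)/def2-SVP and allow for 0.9 kcal/mol: in eight of ten or more of these steps the sum lay that near the barrier at B3LYP-D3(BJ)/def2-TZVP. On this step itself 6.6 kcal/mol with the median added gives 8.3 kcal/mol, 0.9 kcal/mol from the 7.4 kcal/mol at B3LYP-D3(BJ)/def2-TZVP: within that allowance; without the median added the miss is 0.8 kcal/mol; this step is one of the 248 steps counted.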